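What could the forecaster see? It had the structures, the bonds that change, the level, the medium and what was asked, and it had no number of the calculation. So a sceptic starts where it started, with the drawing: `C1CC1[N+:4](=[CH2:3])[O-:2].C/[CH:6]=[CH:1]/C>>C[C@@H:6]1[CH2:3][N:4](C2CC2)[O:2][C@H:1]1C`.

The step drawn here, read from left to right, is a 1,3-dipolar cycloaddition of a nitrone to an alkene.

Partner A is `[CH2:3]=[N+:4]([O-:2])C1CC1`, which bears O2, C3 and N4, and partner B is `C/[CH:6]=[CH:1]/C`, which bears C1 and C6. N4 carries a cyclopropyl group and the formal positive charge, and O2 carries the formal negative charge. Each of C1 and C6 bears a methyl group. Two bonds form, C3-C6 and O2-C1, and these close a new ring through C1, O2, N4, C3 and C6. C3-N4 drops to a single bond, and C6-C1 drops to a single bond.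

What could be reasoned from that alone? The forecaster reasoned that partner B had no activating group and that the orbital gap should be large on both sides. The methyl groups should add to the barrier at both forming bonds. From that the forecaster inferred a figure for the barrier above the complex. The forecaster argued that the carbon-oxygen bond should form more readily and that C3-C6 should stay the longer of the two. A moderately exothermic step should put the saddle point roughly midway. The forecaster concluded that the transition state would be central.

Now each claim needs its test. How many stages does the path have? The path has a single stage, and the saddle point carries a single imaginary frequency of 409i cm-1. Of the stretching of the two forming bonds in the imaginary mode, C3-C6 makes up 67%.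

Where do the reacting atoms stand at that point? The optimised structure has C3-C6 at 2.10 Å at the transition state. The forecast of 2.25 Å for C3-C6 was 0.15 Å too long, which counts as a hit.

The second new bond needs the same check, and here the calculation places O2-C1 at 2.17 Å. The forecast of 2.15 Å for O2-C1 was 0.02 Å too short, which counts as a hit. For scale, the path ends with C3-C6 at 1.55 Å at the product end of the path and O2-C1 at 1.45 Å.

Distances say where the atoms are, and they leave open what has happened to the bonds. By bond order is meant the Wiberg bond order in the IAO basis, by charge the IAO charge, at B3LYP-D3(BJ)/def2-SVP. The saddle point has a bond order of 0.43 for C3-C6 at the transition state and a bond order of 0.32 for O2-C1. Among the old bonds it has a bond order of 1.33 for C3-N4, a bond order of 1.47 for C6-C1 and a bond order of 1.21 for N4-O2.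

How far along the way does that put the new bonds? C3-C6 has covered 44% of the way to its product bond order, and O2-C1 has covered 35% of the way to its product bond order. The forecast that the carbon-oxygen bond would form more readily and that C3-C6 would stay the longer does not hold: at the saddle point C3-C6 is both shorter and further along. On average the two forming bonds stand at 40% of their change in bond order. The blind forecast that the transition state would be central does not hold: the saddle point is early.

Does charge pass between the partners on the way up? Partner A has taken up 0.05 e of charge at the transition state, and partner B has given up 0.05 e of charge at the transition state. Atom by atom, the path starts with a charge of -0.26 e on C3 at the reactant end of the path and reaches a charge of -0.18 e on C3 at the transition state.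

Energies come next, and they need a convention: unless the sentence names something else, read every energy as electronic energy at ωB97M-V/def2-TZVP on geometries from B3LYP-D3(BJ)/def2-SVP in the gas phase and every barrier as measured from the complex of the two partners. Which pair of frontier orbitals stands closer? The gap from the HOMO of partner A to the LUMO of partner B at B3LYP-D3(BJ)/def2-SVP, 6.8 eV, is larger than the gap from the HOMO of partner B to the LUMO of partner A at B3LYP-D3(BJ)/def2-SVP, 5.9 eV.

What does it cost to bend each partner into its saddle-point shape? The electronic distortion energy of partner B at B3LYP-D3(BJ)/def2-SVP in the gas phase, 10.2 kcal/mol, is smaller than that of partner A, 14.8 kcal/mol. What comes back once the distorted partners meet? The calculation gives an electronic interaction energy of -16.0 kcal/mol between the two distorted partners at the transition state at B3LYP-D3(BJ)/def2-SVP in the gas phase. The 14.8 kcal/mol of electronic energy to distort partner A, the 10.2 kcal/mol of electronic energy to distort partner B and the electronic interaction energy of -16.0 kcal/mol between them add up to the barrier of 9.0 kcal/mol in electronic energy above the separated molecules at B3LYP-D3(BJ)/def2-SVP in the gas phase.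

Across the whole step the path shows a -26.2 kcal/mol reaction energy in electronic energy between the minima at the two ends of the path at ωB97M-V/def2-TZVP//B3LYP-D3(BJ)/def2-SVP in the gas phase.

One question remains, the climb from the complex, and the answer is a barrier that comes to 19.0 kcal/mol in electronic energy above the complex of the two partners at ωB97M-V/def2-TZVP//B3LYP-D3(BJ)/def2-SVP in the gas phase. The blind forecast of 18.0 kcal/mol for the barrier in electronic energy above the complex of the two partners at ωB97M-V/def2-TZVP//B3LYP-D3(BJ)/def2-SVP in the gas phase was 1.0 kcal/mol too low, which counts as a hit.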